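`C[C-:1](C)[N+:6]([C:7](N)=O)=[CH2:2]`

C1-C7 is the bond to make and C7-N6 the bond to break in `C[C-:1](C)[N+:6]([C:7](N)=O)=[CH2:2]>>C[C:1](C)([C:7](N)=O)[N:6]=[CH2:2]`. This step is classed by the bonds that change in it: a carbon-carbon bond forms and a carbon-nitrogen bond breaks; the other members are steps that start from one molecule, taken from a public data set and computed anew, that share this pattern. Of a structure only the changing bonds, and which of them have an atom in common, decide on membership; 10 non-hydrogen atoms is the largest member's size.

What stands at the reacting atoms in the reactant? C1 carries the negative formal charge and two methyl groups. N6 carries the positive formal charge, with a double bond to the methylene carbon C2 and single bonds to C1 and C7. C7 is the carbon of a primary amide group, with its carbonyl oxygen and its amino group.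

Where does the amide group go? C7-N6 breaks and C1-C7 forms in the same step, which carries the whole amide group from N6 to the neighbouring carbon C1. At the saddle point C1, N6 and C7 form a three-membered ring, and C2 lies outside it.

What is new in the product? The new C1-C7 bond makes C1 a quaternary carbon, bearing the two methyl groups, the amide group and N6. N6 now bears just C1 and the double bond to C2, and neither atom carries a formal charge.

Barriers from the minimum at the reactant end of the path, in electronic energy, in the gas phase, on geometries optimised at B3LYP-D3(BJ)/def2-SVP.

From B3LYP-D3(BJ)/def2-SVP to ωB97M-V/def2-TZVP this step's barrier goes from 30.7 kcal/mol to 30.0 kcal/mol: by -0.7 kcal/mol. For that change the class's median is +0.3 kcal/mol over 155 steps computed alike; eight of ten lie between -5.1 kcal/mol and +6.3 kcal/mol; this step lies inside that span. In the median the class hardly moves, by +0.3 kcal/mol: what matters is the allowance; for a next step of this class computed alike, add the class's median to its barrier at B3LYP-D3(BJ)/def2-SVP and allow 6.0 kcal/mol either way for the barrier at ωB97M-V/def2-TZVP: in the class itself that held for eight of ten or more of the steps. Taken as it is, this step's barrier at B3LYP-D3(BJ)/def2-SVP misses the one at ωB97M-V/def2-TZVP by 0.7 kcal/mol; the sum with the median, 31.0 kcal/mol, is 1.0 kcal/mol off, within the allowance; here the barrier at B3LYP-D3(BJ)/def2-SVP taken as it is lies nearer than the sum. This step belongs to the 155 steps counted.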